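Bonds to make in `Fc1cccc([C:6]([CH:4]=[C:3]=[O:7])=[O:5])c1.CO[C:9]#[CH:10]>>CO[c:9]1[o:5][c:6](-c2cccc(F)c2)[cH:4][c:3](=[O:7])[cH:10]1`: O5-C9 and C3-C10, and none has to break outright. As drawn, from left to right, this step is a [4+2] cycloaddition of an alpha-oxoketene with an alkyne to a 4H-pyran-4-one.

Left side, two molecules. `[O:7]=[C:3]=[CH:4][C:6](=[O:5])c1cccc(F)c1` is the alpha-oxoketene. In it, C6 carries the ketone oxygen O5 and an aryl ring, C4 carries one hydrogen and links C6 to C3, and C3 is the ketene carbon, double-bonded to both C4 and O7. The aryl ring is a phenyl ring with a fluorine meta to the ring carbon attached to C6. `[CH:10]#[C:9]OC` is the alkyne, a terminal one: C9 bears a methoxy group through that group's oxygen, C10 bears one hydrogen, and a triple bond joins the two.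

Right side, one molecule: `CO[c:9]1[cH:10][c:3](=[O:7])[cH:4][c:6](-c2cccc(F)c2)[o:5]1`. Its central ring has six members, five carbons and one oxygen. O5 is the ring oxygen now, bonded to C6 and C9. C3 is the ring's carbonyl carbon, bonded to C4 and C10, with O7 outside the ring.

Bond by bond, as drawn: O5-C6 drops to a single bond. C6-C4 rises to a double bond. C4-C3 drops to a single bond. C9-C10 is a double bond in the ring, where the alkyne had a triple bond.

Substituents in the product: O5 stands between the two substituted ring carbons, C6 with the aryl ring and C9 with the methoxy group. Across the ring, C3 stands between the two carbons bearing hydrogen, C4 and C10.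

The two levels differ in how the energy is computed, not in the structures: the geometries are those of B3LYP-D3(BJ)/def2-SVP; electronic energies in the gas phase are used throughout; a reaction energy is the difference between the separate, relaxed molecules of the two sides. This step's reaction energy is -70.0 kcal/mol at B3LYP/def2-SVP and -75.9 kcal/mol at B3LYP-D3(BJ)/def2-SVP: the reaction energy shifts by -5.9 kcal/mol. Over 277 counted steps of this class, the shift has its median at -6.0 kcal/mol; -7.2 kcal/mol to -4.8 kcal/mol holds eight of ten; this step is among those counted and lies inside that span. On a further step of the class, its reaction energy at B3LYP/def2-SVP less 6.0 kcal/mol stands for the one at B3LYP-D3(BJ)/def2-SVP, allowing 1.2 kcal/mol (how far that span reaches from its median); it is the shift's spread that the margin measures: how near either level comes to the true value is another matter. Applied to this step, the rule turns -70.0 kcal/mol into -76.0 kcal/mol (less 6.0 kcal/mol); the value computed at B3LYP-D3(BJ)/def2-SVP is -75.9 kcal/mol; the difference, 0.1 kcal/mol, is inside the margin.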